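Which bonds have to be made and broken in this step, and what sits at each reacting atom: `CCC[C:2](=[CH2:5])[N-:8][N+:9]#[C:1]C>>CCC[C:2]1=[N:8][N:9]=[C:1](C)[CH2:5]1`?

The step drawn here, read from left to right, is a 1,5-electrocyclisation of an N-vinyl nitrile imine.

Start with the bonds, by their labels. One bond has to be made, C1-C5, and none of the drawn bonds is broken outright: the other changes are changes of order. C1-N9 is a triple bond on the left and a double bond on the right. C2-C5 drops to a single bond. N8-C2 rises to a double bond.

Now look at what carries those bonds in the reactant, `[CH2:5]=[C:2](CCC)[N-:8][N+:9]#[C:1]C`. Read it as an open chain of five atoms: C5, C2, N8, N9, C1. C5 is the methylene end, with two hydrogens and a double bond to C2. C2 carries the propyl group and is joined by a single bond to N8. N8 bears the formal negative charge and its neighbour N9 the formal positive charge. N9 is triply bonded to C1, and C1 carries the methyl group. The two ends of the chain, C5 and C1, are the atoms that have to meet.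

The product, `CCC[C:2]1=[N:8][N:9]=[C:1](C)[CH2:5]1`, is a neutral five-membered ring closed by the new C1-C5 bond. C5 is now a ring methylene between C1 and C2, and C1 and C2 each bear a double bond to a ring nitrogen, with the methyl group on C1 and the propyl group on C2.

On geometries from B3LYP-D3(BJ)/def2-SVP throughout: electronic energies in the gas phase, with barriers from the reactant at its lowest located minimum.

18.6 kcal/mol at M06-2X/def2-TZVP, 14.7 kcal/mol at ωB97M-V/def2-TZVP: this step's barrier moves by -3.9 kcal/mol between the two.

Among the 99 steps of its class computed alike the median move is -4.1 kcal/mol; between -5.1 kcal/mol and -3.7 kcal/mol lie eight of ten: this step lies inside that span.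

What to allow for on a next step of this class computed alike: 1.0 kcal/mol around the barrier at M06-2X/def2-TZVP with the class's median added, as in eight of ten or more of these steps.

This step's own sum, 14.5 kcal/mol, misses its barrier at ωB97M-V/def2-TZVP by 0.2 kcal/mol: within the allowance; with nothing added the two barriers lie 3.9 kcal/mol apart; this step is one of the 99 steps counted.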